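`F[C:4]1=[CH:2][CH:3]=[CH:9][CH2:6][S:7]1`

A fluorine atom sits on C4, and C4 is bonded directly to S7. The other neighbour of S7 is C6, a methylene carbon with two hydrogens and the only saturated carbon of the ring. The ring holds six atoms, one sulfur and five carbons, and the two double bonds drawn in it are C4-C2 and C3-C9. The step is drawn as `F[C:4]1=[CH:2][CH:3]=[CH:9][CH2:6][S:7]1>>F[C:4](/[CH:2]=[CH:3]\[CH:9]=[CH2:6])=[S:7]`. The step drawn here, read from left to right, is a six-electron ring opening of a 2H-thiopyran, in which the bond from sulfur to the saturated ring carbon breaks, to an open-chain thiocarbonyl compound with a cis middle double bond.

Reading the two sides against each other, S7-C6 breaks and is lost, and it is the one bond drawn as breaking. Every other drawn change takes place between atoms that are already joined. S7-C4 rises to a double bond, C6-C9 rises to a double bond, and C3-C2 rises to a double bond. C9-C3 drops to a single bond, and C2-C4 drops to a single bond. Fluorine stays on C4 on both sides, so C4 becomes the thiocarbonyl carbon, and C6 becomes a methylene end of the chain.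

The forecaster reasoned that the electrons would move in one cyclic shift. A path in one stage through a single transition state should result. The forecaster judged that the thiocarbonyl pi bond would be weak compared with the sigma bond given up, and it expected the open chain to lie well above the ring. A transition state that resembles the product should go with such a climb, and it should be late with S7-C6 already long. Fluorine on C4 should lower the barrier somewhat, and the forecaster reasoned that the exchange of a sigma bond for a fluorinated thiocarbonyl would still set the barrier.

For the path itself, what follows is electronic energy at B3LYP-D3(BJ)/def2-SVP in the gas phase, with each barrier counted from the minimum at the reactant end of the path, wherever nothing else is named. Bond orders are Wiberg bond orders in the IAO basis and charges are IAO charges.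

Where does the transition state lie? The transition state is reached at 66% of the stretch of the path in which the bonds change. The bond to read at that point is S7-C6: 66% of the way along the stretch of the path in which the bonds change, the electronic energy at B3LYP-D3(BJ)/def2-SVP in the gas phase lies 20.8 kcal/mol above the minimum at the reactant end of the path; S7-C6 measures 2.49 Å (bond order 0.39). Concerning the position of the saddle point, the blind forecast that the transition state would be late holds: at the transition state the breaking bond stands at 66% of its change in bond order; under 40% counts as early and over 60% as late, so it is late; the per cent of the stretch measures something else, the place on the way.

How high is the barrier? The calculation gives a barrier that comes to 28.3 kcal/mol above the minimum at the reactant end of the path, in electronic energy at ωB97M-V/def2-TZVP//B3LYP-D3(BJ)/def2-SVP in the gas phase. The climb along the path comes out as a barrier that comes to 20.8 kcal/mol above the minimum at the reactant end of the path, in electronic energy at B3LYP-D3(BJ)/def2-SVP in the gas phase. The blind forecast of 32.0 kcal/mol for the barrier in electronic energy above the minimum at the reactant end of the path at B3LYP-D3(BJ)/def2-SVP in the gas phase came out 11.2 kcal/mol too high. The blind forecast that the path would run in one stage holds: the path runs in one stage.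

Then the atoms to look at are S7 and C6: 94% of the way along the stretch of the path in which the bonds change, the electronic energy at B3LYP-D3(BJ)/def2-SVP in the gas phase lies 18.6 kcal/mol above the minimum at the reactant end of the path; S7-C6 measures 2.72 Å (bond order 0.15). The path goes on beyond the point at 94% of that stretch: the energy there is still 6.8 kcal/mol above the minimum at the product end of the path. The step carries an 11.8 kcal/mol reaction energy between the minima at the two ends of the path, in electronic energy at B3LYP-D3(BJ)/def2-SVP in the gas phase.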